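The step `CS(=O)(=O)[N:2]=[N+:6]=[N-:3].C[C:9]#[C:5]C(F)F>>CS(=O)(=O)[n:2]1[n:6][n:3][c:9](C)[c:5]1C(F)F` has to make two new bonds, N2-C5 and N3-C9. As drawn, from left to right, this step is a 1,3-dipolar cycloaddition of an azide to an alkyne. As drawn, no link between two atoms is lost: N6-N3 and C5-C9 remain as bonds of the product ring. In the azide, N2 carries the sulfonyl group, N6 holds the formal positive charge, and N3 is the terminal nitrogen with the formal negative charge. In the alkyne, a triple bond joins C5, which bears the difluoromethyl group, to C9, which bears the methyl group. The two new bonds close a five-membered ring of N2, N6, N3, C9 and C5, with the sulfonyl-bearing nitrogen next to the carbon that holds the difluoromethyl group. The path was located at B3LYP-D3(BJ)/def2-SVP: the saddle point and the minima on both sides were optimised there, and each other level is a single point on those structures. How high is the barrier between the complex and the saddle point? What reaction energy belongs to the path? How far do these numbers differ from one level to the next? The setting, unless another is named: electronic energy, B3LYP-D3(BJ)/def2-SVP, the gas phase, with a barrier measured from the complex of the two partners. The starting point for each comparison is a 19.5 kcal/mol barrier at B3LYP-D3(BJ)/def2-SVP in the gas phase, in electronic energy, above the complex of the two partners. For the two ends of the path, the companion figure is a reaction energy of -59.7 kcal/mol at B3LYP-D3(BJ)/def2-SVP in the gas phase, in electronic energy, between the minima at the two ends of the path. The next level changes the basis set and leaves the rest of the name as it stands. Its single point yields an 18.4 kcal/mol barrier at B3LYP-D3(BJ)/6-31G(d)//B3LYP-D3(BJ)/def2-SVP in the gas phase, in electronic energy, above the complex of the two partners. The path as a whole then comes to a reaction energy of -60.4 kcal/mol at B3LYP-D3(BJ)/6-31G(d)//B3LYP-D3(BJ)/def2-SVP in the gas phase, in electronic energy, between the minima at the two ends of the path. Set against B3LYP-D3(BJ)/def2-SVP, B3LYP-D3(BJ)/6-31G(d)//B3LYP-D3(BJ)/def2-SVP lowers the barrier, counted from the complex of the two partners, by 1.1 kcal/mol; both barriers are in electronic energy in the gas phase. The last level changes both functional and basis set. On those same geometries, the calculation yields a 24.0 kcal/mol barrier at ωB97X-D/6-311+G(d,p)//B3LYP-D3(BJ)/def2-SVP in the gas phase, in electronic energy, above the complex of the two partners. The path as a whole carries a reaction energy of -60.3 kcal/mol at ωB97X-D/6-311+G(d,p)//B3LYP-D3(BJ)/def2-SVP in the gas phase, in electronic energy, between the minima at the two ends of the path. Set against B3LYP-D3(BJ)/def2-SVP, ωB97X-D/6-311+G(d,p)//B3LYP-D3(BJ)/def2-SVP raises the barrier, counted from the complex of the two partners, by 4.5 kcal/mol; both barriers are in electronic energy in the gas phase.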